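`[cH:3]1[cH:7][n:9][n:1][cH:6][n:4]1.CC(=O)O[CH:5]=[CH2:10]>>CC(=O)O[C@@H:5]1[C@@H:6]2[N:1]=[N:9][C@@H:7]([CH:3]=[N:4]2)[CH2:10]1`

`[cH:3]1[cH:7][n:9][n:1][cH:6][n:4]1.[CH2:10]=[CH2:5]>>[CH:3]1=[N:4][C@@H:6]2[N:1]=[N:9][C@H:7]1[CH2:10][CH2:5]2`

The two reactions shown share their class: either one, taken from left to right as drawn, is a Diels-Alder reaction of an azine with an alkene or allene.

One substituent separates the two drawings: the acetoxy member carries an acetoxy group where the hydrogen member carries a hydrogen atom. The left-hand side of each reaction holds two separate molecules: a six-membered azine ring with three nitrogen atoms, and an alkene, which is vinyl acetate in the acetoxy member and ethylene in the hydrogen member. The right-hand side holds one bicyclic molecule. Two bonds form in both reactions, C7-C10 and C6-C5, and they join the two alkene carbons to opposite atoms of the azine ring. C6 and C7 are the bridgeheads of the product, linked by three bridges of two atoms each: N1 and N9, C3 and N4, C5 and C10. No link between atoms is gone, but C10-C5 drops to a single bond, and C7-N9, N1-C6, C3-C7 and C6-N4 each drop to a single bond. N9-N1 and C3-N4 each rise to a double bond. The acetoxy group is attached through its oxygen to C5 on both sides, and the hydrogen member has its hydrogen atom in that position. C5 is thus itself an atom whose bonds change.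

Gas phase and electronic energy are common to the four reaction energies; lower means further towards the negative; at 1.0 kcal/mol or less apart, two reaction energies are too close to call; at neither level is a structure relaxed again: reactants and products stand as optimised at B3LYP-D3(BJ)/def2-SVP; a reaction energy is, for both members, the difference between the separate, relaxed molecules of the two sides, left-hand side subtracted from right-hand side.

At B3LYP-D3(BJ)/def2-SVP the acetoxy member shows a reaction energy of -14.7 kcal/mol, the hydrogen member one of -18.0 kcal/mol; the hydrogen member's reaction energy is the lower of the two, by 3.3 kcal/mol.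

At ωB97M-V/def2-TZVP, -18.9 kcal/mol is computed as the reaction energy of the acetoxy member, -21.1 kcal/mol as that of the hydrogen member; the two differ by 2.2 kcal/mol, with the hydrogen member the lower.

Subtracting the acetoxy member's reaction energy from the hydrogen member's gives the energy of a formal exchange: the hydrogen member's reaction forwards, the acetoxy member's backwards.

Between B3LYP-D3(BJ)/def2-SVP and ωB97M-V/def2-TZVP the shifts in reaction energy are -4.2 kcal/mol for the acetoxy member, -3.1 kcal/mol for the hydrogen member; the difference reads -3.3 kcal/mol at B3LYP-D3(BJ)/def2-SVP and -2.2 kcal/mol at ωB97M-V/def2-TZVP and so changes by 1.1 kcal/mol.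

Within the class (319 counted pairs from 277 reactions), one reaction energy shifts by 3.7 kcal/mol and a pair's difference by 0.6 kcal/mol (median sizes); in eight pairs out of ten the difference changes by 1.2 kcal/mol at most; for the 233 pairs that can be ranked at B3LYP-D3(BJ)/def2-SVP, the ranking at ωB97M-V/def2-TZVP is the same in 198, reversed in 1 and too close to call in 34; the pairs counted for the class include this pair.

For one more pair from the class, the difference at B3LYP-D3(BJ)/def2-SVP is kept as the estimate at ωB97M-V/def2-TZVP, with 1.2 kcal/mol either way covering eight cases out of ten; the lower member stays the lower in 198 of 233 pairs that can be ranked; one reaction energy alone shifts by 3.7 kcal/mol in the median, at least double the 0.6 kcal/mol of a difference; what is measured is the change of level, not the error of either level.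

In this pair the difference changes by 1.1 kcal/mol, within the rule's 1.2 kcal/mol; at B3LYP-D3(BJ)/def2-SVP as at ωB97M-V/def2-TZVP, the lower reaction energy belongs to the hydrogen member.

How often such an estimate holds was counted on some computed cases of the class; for further cases it may hold less often.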